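Bonds to account for in `C[C:8](=[CH2:9])[CH2:7][O:2][S@:5](=O)c1cccc([N+](=O)[O-])c1>>C[C:8]([CH2:9][S:5](=O)(c1cccc([N+](=O)[O-])c1)=[O:2])=[CH2:7]`: C9-S5 has to form and C7-O2 has to break.

As drawn, from left to right, this step is a [2,3] rearrangement of an allyl sulfinate to an allyl sulfone.

Reading the reactant: O2 links S5 to the methylene carbon C7, C7 is bonded to C8, and C8 carries a methyl group and a double bond to the terminal carbon C9. S5 also holds a second oxygen and a benzene ring bearing a nitro group, and both stay on it. In the product S5 is bonded to C9 and has two doubly bonded oxygens. Going by the drawing, C9-C8 drops to a single bond, C8-C7 rises to a double bond and O2-S5 rises to a double bond.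

The saddle point and the minima on both sides were optimised at B3LYP-D3(BJ)/def2-SVP. At the saddle point the reacting atoms C9, C8, C7, O2 and S5 form a ring of five atoms. Every other level here is a single point on those structures.

Open questions: how high is the barrier at the level of the geometry? What number comes from a different basis set on these structures, and what from a different functional? And where does the product stand against the reactant at each level?

Unless something else is named, an energy here is an electronic energy at B3LYP-D3(BJ)/def2-SVP in the gas phase and a barrier is counted from the reactant at its lowest located minimum. The calculation gives a 36.7 kcal/mol barrier in electronic energy above the reactant at its lowest located minimum at B3LYP-D3(BJ)/def2-SVP in the gas phase. Swapping the basis set on those geometries brings a 29.4 kcal/mol barrier in electronic energy above the reactant at its lowest located minimum at B3LYP-D3(BJ)/def2-TZVP//B3LYP-D3(BJ)/def2-SVP in the gas phase. Swapping the functional on the same geometries brings a 38.3 kcal/mol barrier in electronic energy above the reactant at its lowest located minimum at PBE0-D3(BJ)/def2-SVP//B3LYP-D3(BJ)/def2-SVP in the gas phase.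

Now the product against the reactant. The optimised pair has a 4.7 kcal/mol reaction energy in electronic energy between the reactant and the product, each at its lowest located minimum at B3LYP-D3(BJ)/def2-SVP in the gas phase. With the other basis set on those geometries, the step has a -10.1 kcal/mol reaction energy in electronic energy between the reactant and the product, each at its lowest located minimum at B3LYP-D3(BJ)/def2-TZVP//B3LYP-D3(BJ)/def2-SVP in the gas phase. With the other functional on the same geometries, the step has a 0.7 kcal/mol reaction energy in electronic energy between the reactant and the product, each at its lowest located minimum at PBE0-D3(BJ)/def2-SVP//B3LYP-D3(BJ)/def2-SVP in the gas phase.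

Next, each single-point level set against the geometry's own level, in the same sequence. Going from B3LYP-D3(BJ)/def2-SVP to B3LYP-D3(BJ)/def2-TZVP//B3LYP-D3(BJ)/def2-SVP, in electronic energy in the gas phase, lowers the barrier, counted from the reactant at its lowest located minimum, by 7.3 kcal/mol. For the other functional, going from B3LYP-D3(BJ)/def2-SVP to PBE0-D3(BJ)/def2-SVP//B3LYP-D3(BJ)/def2-SVP, in electronic energy in the gas phase, raises the barrier, counted from the reactant at its lowest located minimum, by 1.6 kcal/mol.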